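`C[C@@H:8]1[CH:2]=[C:3](Br)[CH2:9][C:4](=O)[O:6]1`

The methyl group stands on C8, the ring carbon that also carries one hydrogen and the ring oxygen O6, and C8 is the one stereocentre of the reactant `C[C@@H:8]1[CH:2]=[C:3](Br)[CH2:9][C:4](=O)[O:6]1`. The bromine stands on C3, and C3 is joined by the ring double bond to C2, which carries only a hydrogen. C9 is a methylene group with two hydrogens, placed between C3 and the carbonyl carbon C4. The ring of the reactant has six members, five carbons and one oxygen. Going round it from the oxygen, the atoms are O6, C8, C2, C3, C9 and C4, and C4 closes the ring back to O6 while also carrying the carbonyl oxygen.

The labelled reaction is `C[C@@H:8]1[CH:2]=[C:3](Br)[CH2:9][C:4](=O)[O:6]1>>C/[CH:8]=[CH:2]/[C:3](Br)=[CH2:9].O=[C:4]=[O:6]`. In this one step, the ring bonds C9-C4 and C8-O6 break. C9-C3 rises to a double bond, C2-C8 rises to a double bond, O6-C4 rises to a double bond, and C3-C2 drops to a single bond. The ring comes apart into two molecules, the diene `C=C(Br)/C=C/C` and carbon dioxide `O=C=O`.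

In the diene, C9 is the methylene end, with both of its hydrogens, and it is bonded to C3, which still bears the bromine. C2 keeps its hydrogen and links C3 to C8. C8 is the other end of the diene and keeps the methyl group and its hydrogen, and its stereocentre is gone. Across the new double bond at C8, the methyl group and C3 stand trans as drawn. C4 leaves with O6 and the carbonyl oxygen as the carbon dioxide.

For this reaction's class there is a card, counted over 53 reactions that we computed ourselves; as drawn, each is a retro-hetero-Diels-Alder loss of carbon dioxide from a 3,6-dihydro-2-pyranone to a diene, and each has a path that joins its two ends; all of them are computed here along the path that forms the new stereogenic double bond in the (E) form, and start from a 3,6-dihydro-2-pyranone with groups at position 6 and on the double bond. The level is ωB97M-V/def2-TZVP//B3LYP-D3(BJ)/def2-SVP in the gas phase, the energies are electronic, and a barrier counts from the minimum at the reactant end of the path. The card's median barrier is 40.6 kcal/mol, and eight of ten of its barriers lie between 36.3 kcal/mol and 50.2 kcal/mol. The card's test on itself: each member is left out in turn and given the median of the others; the mean absolute error is 4.9 kcal/mol, and 21% of the estimates lie within two kcal/mol. This reaction's own estimate, made without it, is 40.5 kcal/mol. The calculation gives a barrier of 41.0 kcal/mol. This barrier lies inside the span in which eight of ten of the card's barriers lie. At 0.5 kcal/mol too low, the estimate's miss is smaller than the card's mean error of 4.9 kcal/mol. At the saddle point, C9-C4 measures 1.69 Å to 1.81 Å in eight of ten of the card's reactions, 1.74 Å by the card's estimate and 1.74 Å in the calculation; C8-O6 measures 2.20 Å to 2.26 Å in eight of ten of the card's reactions, 2.24 Å by the card's estimate and 2.22 Å in the calculation. As judged by how far its bonds have changed, the saddle point is central.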